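Student: When the silyl diazo compound meets the methyl-substituted anhydride, what happens bond by bond along the way to the bicyclic product?

Start at the reactant end, with both molecules still as drawn. One partner is `C[Si](C)(C)[CH:9]=[N+:5]=[N-:8]`. Its carbon C9 carries the trimethylsilyl group and a hydrogen, and it is doubly bonded to N5, which bears the formal positive charge. N5 in turn is doubly bonded to the terminal N8, which bears the formal negative charge. The other partner is `C[C:7]1=[CH:4]C(=O)OC1=O`, a five-membered cyclic anhydride whose ring contains the double bond C7-C4. C7 carries the methyl group and C4 carries a hydrogen, and each of them is attached to one of the two carbonyl carbons.

Now look at the product, `C[Si](C)(C)[C@@H:9]1[N:5]=[N:8][C@@H:4]2C(=O)OC(=O)[C@:7]12C`. C9 is bonded to C7 and N8 is bonded to C4, so two bonds form, C9-C7 and N8-C4. C9-N5 drops to a single bond, and C7-C4 drops to a single bond as well. The atoms C9, N5, N8, C4 and C7 now make up a new ring, which shares the C7-C4 edge with the anhydride ring. At the transition state the reacting atoms form a ring of five atoms.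

That leaves questions the drawings do not answer. How long are the two new contacts at points along the path? Where does the transition state lie? How high is the barrier?

Two conventions are needed here. On energies: unless something else is named, an energy here is an electronic energy at B3LYP-D3(BJ)/def2-SVP in the gas phase, and a barrier is counted from the complex of the two partners. On bonding: by bond order is meant the Wiberg bond order in the IAO basis, by charge the IAO charge.

Now walk along the path, watching the two gaps between the partners, from C9 to C7 and from N8 to C4. On the reactant side of the path, 24% into the stretch of the path in which the bonds change, the electronic energy at B3LYP-D3(BJ)/def2-SVP in the gas phase stands at 10.6 kcal/mol above the complex of the two partners; C9-C7 is 2.44 Å long (bond order 0.16), N8-C4 is 2.48 Å long (0.11).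

Where is the top of the profile? In the calculation, the transition state lies at 49% of the stretch of the path in which the bonds change. By the same measure, judged by how far the bond changes have come, the transition state is central. Is there any resting place on the way? The computed profile says that the path runs in one stage.

Keep your eye on the same two contacts and ask when each passes the midpoint of its own change. For the carbon-carbon contact, C9-C7 reaches half of its change at 51% of the stretch of the path in which the bonds change. For the nitrogen-carbon contact, N8-C4 reaches half of its change at 62% of that stretch.

Next look at the product side, where the same two distances and the energy are again the things to read. There, 75% into the stretch of the path in which the bonds change, the electronic energy at B3LYP-D3(BJ)/def2-SVP in the gas phase stands at 6.6 kcal/mol above the complex of the two partners; C9-C7 is 1.77 Å long (bond order 0.80), N8-C4 is 1.95 Å long (0.63).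

Finally, the height of the climb. The path itself has a barrier of 16.3 kcal/mol in electronic energy above the complex of the two partners at B3LYP-D3(BJ)/def2-SVP in the gas phase. On the same geometries, the second method yields a barrier of 18.3 kcal/mol in electronic energy above the complex of the two partners at ωB97M-V/def2-TZVP//B3LYP-D3(BJ)/def2-SVP in the gas phase.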